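`FC(F)(F)[C:6]1=[C:3](c2ccc(Cl)cc2)[C@H:8]2CC[C@@H:1]1[C:7]2=[O:5]`

The bonds you have to watch are C8-C7, C1-C7, C8-C3, C6-C1, C3-C6 and C7-O5, and you find them all in the reaction as drawn: `FC(F)(F)[C:6]1=[C:3](c2ccc(Cl)cc2)[C@H:8]2CC[C@@H:1]1[C:7]2=[O:5]>>[O+:5]#[C-:7].FC(F)(F)[C:6]1=[CH:1]CC[CH:8]=[C:3]1c1ccc(Cl)cc1`. As drawn, from left to right, this step is a cheletropic loss of carbon monoxide from a cyclic ketone to a diene.

What does the reactant look like? It is a bicyclic ketone with two bridgehead carbons, C1 and C8, each bearing one hydrogen. Three bridges join them. The shortest is C7 alone, the carbonyl carbon, with O5 on it. The second is a pair of methylene groups, and neither of them takes part in any bond change. The third is the pair C6 and C3, drawn with a double bond between them. What sits on that pair? C6 bears the trifluoromethyl group, and C3 bears the para-chlorophenyl group.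

Which bonds break? Two of them, C8-C7 and C1-C7, the links from the carbonyl carbon to the two bridgeheads. And which bonds form between atoms that were unbonded in the reactant? None. Everything else is a change of bond order. C8-C3 rises to a double bond, C6-C1 rises to a double bond, and C3-C6 drops to a single bond. C7-O5, a double bond in the ketone, is drawn as the triple bond of carbon monoxide, with a formal negative charge on C7 and a formal positive charge on O5.

The other product, the diene, is a single six-membered ring with no bridge left. What is new in it? C1 and C8 are now alkene carbons, each with its one hydrogen, and the two double bonds are joined through C3-C6.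

Counted from the reactant at its lowest located minimum: electronic energies, gas phase, geometries from B3LYP-D3(BJ)/def2-SVP throughout. This step's barrier reads 36.3 kcal/mol at B3LYP-D3(BJ)/def2-SVP and 33.4 kcal/mol at B3LYP-D3(BJ)/def2-TZVP, a move by -2.9 kcal/mol. In its class, 378 steps computed alike, the same change comes to -3.5 kcal/mol in the median and to between -4.0 kcal/mol and -2.7 kcal/mol in eight of ten: this step lies inside that span. Add the class's median to a barrier at B3LYP-D3(BJ)/def2-SVP: in eight of ten or more of these steps the sum lay within 0.8 kcal/mol of the barrier at B3LYP-D3(BJ)/def2-TZVP; on a next step of the class allow for as much. Held against this step: the sum, 32.8 kcal/mol, lies 0.6 kcal/mol from the barrier at B3LYP-D3(BJ)/def2-TZVP, 33.4 kcal/mol: inside the allowance.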